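`C[Si](C)(C)C[C:5]1=[CH:6][C:1](=O)[C:2]1(C)C`

Four bonds have to change in this case, C1-C2, C1-C6, C5-C2 and C6-C5, and the step that carries them is `C[Si](C)(C)C[C:5]1=[CH:6][C:1](=O)[C:2]1(C)C>>C[Si](C)(C)C[C:5](=[C:2](C)C)[CH:6]=[C:1]=O`. The step drawn here, read from left to right, is an electrocyclic ring opening of a cyclobutenone to a vinylketene.

The reactant, `C[C:2]1(C)[C:1](=O)[CH:6]=[C:5]1C[Si](C)(C)C`, is built on a four-membered ring of carbon atoms, which run C1, C2, C5, C6 and back to C1. C1 is the carbonyl carbon, doubly bonded to the oxygen. C2 is a quaternary carbon: it carries two methyl groups and is bonded to C1 and C5 in the ring. C5 and C6 are the two alkene carbons, joined by the ring's double bond. C6 bears one hydrogen and is bonded to C1. C5 bears a trimethylsilylmethyl group, whose methylene carbon joins C5 to a silicon atom carrying three methyl groups. That silicon stands one carbon away from C5, and none of its bonds is among those that change as drawn.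

Reactant and product are isomers: no atom joins or leaves. C1-C2, the single bond between the carbonyl carbon and the quaternary carbon, breaks, and the ring is lost. C6-C5 drops to a single bond. C1-C6 rises to a double bond, and C5-C2 rises to a double bond. What is new in the open-chain product, `C[C:2](C)=[C:5]([CH:6]=[C:1]=O)C[Si](C)(C)C`, is the pair of cumulated double bonds at C1, one to the oxygen and one to C6, and the alkene between C5 and C2, with C2 now a chain end bearing its two methyl groups.

Gas phase, electronic energies, barriers from the reactant at its lowest located minimum; the geometries come from B3LYP-D3(BJ)/def2-SVP. +3.3 kcal/mol: by so much this step's barrier moves from B3LYP-D3(BJ)/def2-SVP, 28.2 kcal/mol, to ωB97M-V/def2-TZVP, 31.5 kcal/mol. Among the 578 steps of its class computed alike the median move is +3.4 kcal/mol; between +2.4 kcal/mol and +4.4 kcal/mol lie eight of ten: this step lies inside that span. In eight of ten or more of these steps the class's median, added to the barrier at B3LYP-D3(BJ)/def2-SVP, gave the barrier at ωB97M-V/def2-TZVP to within 1.0 kcal/mol: on a next step of the class computed alike allow for that much. On this step itself 28.2 kcal/mol with the median added gives 31.6 kcal/mol, 0.1 kcal/mol from the 31.5 kcal/mol at ωB97M-V/def2-TZVP: within that allowance.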